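`C[C:10](=[O:9])[C:3](c1cccnc1)=[C:2]=[O:4].CO[C:7]#[CH:5]>>CO[c:7]1[c:2](=[O:4])[c:3](-c2cccnc2)[c:10](C)[o:9][cH:5]1`

`CC(C)[C:3]([C:10](C)=[O:9])=[C:2]=[O:4].CO[C:7]#[CH:5]>>CO[c:7]1[c:2](=[O:4])[c:3](C(C)C)[c:10](C)[o:9][cH:5]1`

Taken from left to right as drawn, each of the two reactions is a [4+2] cycloaddition of an alpha-oxoketene with an alkyne to a 4H-pyran-4-one.

Only one thing differs between the two drawings: the group on C3, which is 3-pyridyl in the 3-pyridyl member and isopropyl in the isopropyl member. The left-hand side of each reaction holds two molecules. One is the alpha-oxoketene: C3 carries the varied group, is double-bonded to C2, which bears O4, and is single-bonded to C10, the carbon that bears O9 and a methyl group. The other, the same in both members, is the alkyne, with a methoxy group on C7 and a hydrogen on C5. The right-hand side of each reaction is one molecule, built on a new six-membered ring with one oxygen in the ring. Going round that ring, the atoms run O9, C5, C7, C2, C3, C10, and C10 closes back onto O9. O4 stays outside the ring as a carbonyl oxygen on C2. Two new bonds stand on the right-hand side: O9-C5 forms and C2-C7 forms. No bond is gone entirely between any two atoms. O9-C10 drops to a single bond, and so does C3-C2. C10-C3 rises to a double bond. C5-C7 is a triple bond on the left-hand side and a double bond on the right-hand side. On both sides the varied group sits directly on C3, an atom whose bonds change, and on the right-hand side C3 is a ring atom.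

The reaction energies compared come from the single level B3LYP-D3(BJ)/def2-SVP, for the gas phase; one definition serves both members: right-hand side less left-hand side, taken between the separate, relaxed molecules of the two sides; lower means more negative or less positive, and a lower member is named only where the two differ by more than 1.0 kcal/mol; structures are not part of the comparison: reactants and products are those of B3LYP-D3(BJ)/def2-SVP, and so are the harmonic frequencies; the conditions behind a free energy are an ideal gas at 1 atm for each molecule, and 298.15 K; a product that is one molecule has less free motion than the two reactants had, and only the free energy counts that loss of entropy.

The reaction energies in electronic energy are -68.1 kcal/mol (the 3-pyridyl member) and -66.0 kcal/mol (the isopropyl member); the 3-pyridyl member's reaction energy is the lower of the two, by 2.1 kcal/mol.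

The 3-pyridyl member has a reaction energy of -47.6 kcal/mol in free energy, the isopropyl member one of -45.3 kcal/mol, so that the 3-pyridyl member lies 2.3 kcal/mol lower.

Run the isopropyl member's reaction forwards and the 3-pyridyl member's backwards, on paper: the energy of that exchange is the isopropyl member's reaction energy less the 3-pyridyl member's.

The step from electronic energy to free energy changes the reaction energy of the 3-pyridyl member by +20.5 kcal/mol and that of the isopropyl member by +20.7 kcal/mol; with its sign, the difference is +2.1 kcal/mol before and +2.3 kcal/mol after the change, 0.2 kcal/mol apart.

Within the class (335 counted pairs from 231 reactions), 0.5 kcal/mol is the median size of a difference's change, 18.8 kcal/mol that of a reaction energy's shift; in eight pairs out of ten the change is 1.1 kcal/mol or less; of 218 pairs with a lower member in electronic energy, that member is still the lower in free energy in 202, the other one in none, and the call is too close in 16; this pair was itself counted for the class.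

Given a further pair from this class, no correction is applied: the difference in electronic energy is taken over in free energy, and eight times out of ten that misses by 1.1 kcal/mol or less; the lower member stays the lower in 202 of 218 pairs that can be ranked; single reaction energies are shifted at least twice as much, 18.8 kcal/mol against 0.5 kcal/mol in the median; what is measured is the change of the kind of energy, not the error of the harmonic treatment.

For this pair the rule is off by 0.2 kcal/mol, a miss within the 1.1 kcal/mol that covers eight pairs in ten; the 3-pyridyl member stays the lower member, in electronic energy and in free energy.

How often such an estimate holds was counted on some computed cases of the class; for further cases it may hold less often.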